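Look first at what the drawing fixes: `COc1ccc([C@@H:1]([C:4]#[C:3]C)[O:9][S:8]C)cc1>>COc1ccc([CH:1]=[C:4]=[C:3](C)[S@:8](C)=[O:9])cc1`. C1 carries a hydrogen, a para-methoxyphenyl group, the alkyne carbon C4 and O9. C3, at the far end of the triple bond, bears a methyl group, and S8, joined to O9, bears another. The step drawn here, read from left to right, is a [2,3]-sigmatropic rearrangement of a propargylic sulfenate to an allenyl sulfoxide. What has to change? C3-S8 forms and C1-O9 breaks, while O9 stays on S8. C3-C4 drops from a triple to a double bond, C1-C4 rises to a double bond, and O9-S8 rises to a double bond as well. The reacting atoms C1, C4, C3, S8 and O9 form a ring of five atoms at the transition state.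

What would such a step cost? From these structures one would expect positive charge to gather on C1 as C1-O9 lengthens. The forecaster reasoned that the para-methoxyphenyl group would stabilise that charge and would ease the barrier. The forecaster judged sulfur large and soft enough to reach across the ring easily. The forecaster argued that a strong sulfur-oxygen double bond plus a carbon-sulfur bond should outweigh the loss of a weak oxygen-sulfur bond and a carbon-oxygen bond. An allene should be less stable than the alkyne, and the forecaster thought the aryl conjugation would give back only a little. The forecaster concluded that the step would run clearly downhill.

How high is the saddle point, and high in which kind of energy? Unless the sentence names something else, read every energy as electronic energy at ωB97M-V/def2-TZVP on geometries from B3LYP-D3(BJ)/def2-SVP in the gas phase and every barrier as measured from the reactant at its lowest located minimum. The calculation finds a barrier of 22.8 kcal/mol at ωB97M-V/def2-TZVP//B3LYP-D3(BJ)/def2-SVP in the gas phase, in electronic energy, above the reactant at its lowest located minimum. The blind forecast of 20.0 kcal/mol for the barrier in electronic energy above the reactant at its lowest located minimum at ωB97M-V/def2-TZVP//B3LYP-D3(BJ)/def2-SVP in the gas phase came out 2.8 kcal/mol too low.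

What does the bare electronic energy leave out? Zero-point energy is the vibrational energy that a molecule keeps even in its lowest vibrational state. With it counted, the step faces a barrier of 21.4 kcal/mol at ωB97M-V/def2-TZVP//B3LYP-D3(BJ)/def2-SVP in the gas phase, in electronic energy with zero-point energy, above the reactant at its lowest located minimum. Enthalpy brings a barrier of 21.1 kcal/mol at ωB97M-V/def2-TZVP//B3LYP-D3(BJ)/def2-SVP in the gas phase, in enthalpy, above the reactant at its lowest located minimum. Free energy in the harmonic treatment yields a barrier of 22.3 kcal/mol at ωB97M-V/def2-TZVP//B3LYP-D3(BJ)/def2-SVP in the gas phase, in free energy (harmonic, 1 atm), above the reactant at its lowest located minimum. And the standard state? On the molar scale, the same treatment gives a barrier of 22.3 kcal/mol at ωB97M-V/def2-TZVP//B3LYP-D3(BJ)/def2-SVP in the gas phase, in free energy (harmonic, 1 M), above the reactant at its lowest located minimum. Treating the low modes after Grimme leaves the step with a barrier of 21.7 kcal/mol at ωB97M-V/def2-TZVP//B3LYP-D3(BJ)/def2-SVP in the gas phase, in free energy (low modes after Grimme, 1 atm), above the reactant at its lowest located minimum. The molar standard state with those low modes gives a barrier of 21.7 kcal/mol at ωB97M-V/def2-TZVP//B3LYP-D3(BJ)/def2-SVP in the gas phase, in free energy (low modes after Grimme, 1 M), above the reactant at its lowest located minimum.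

Where does the step lead? The calculation reaches a reaction energy of -3.4 kcal/mol at ωB97M-V/def2-TZVP//B3LYP-D3(BJ)/def2-SVP in the gas phase, in electronic energy, between the minima at the two ends of the path. The level used for the geometries returns a reaction energy of 3.8 kcal/mol at B3LYP-D3(BJ)/def2-SVP in the gas phase, in electronic energy, between the minima at the two ends of the path. A second count yields a reaction energy of -3.2 kcal/mol at ωB97M-V/def2-TZVP//B3LYP-D3(BJ)/def2-SVP in the gas phase, in electronic energy, between the reactant and the product, each at its lowest located minimum. The blind forecast of -16.0 kcal/mol for the reaction energy in electronic energy between the reactant and the product, each at its lowest located minimum at ωB97M-V/def2-TZVP//B3LYP-D3(BJ)/def2-SVP in the gas phase came out 12.8 kcal/mol too low.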